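`FC(F)(F)[C:5]#[N+:4][S-:6].C1C[C:7](=[O:3])C1`

Two bonds have to be made, C5-C7 and S6-O3, and no link between two atoms has to be broken: `FC(F)(F)[C:5]#[N+:4][S-:6].C1C[C:7](=[O:3])C1>>FC(F)(F)[C:5]1=[N:4][S:6][O:3][C:7]12CCC2`.

As drawn, from left to right, this step is a 1,3-dipolar cycloaddition of a nitrile sulfide to a carbonyl group. This way round is one of two ways in which these two partners could add; calculation alone does not settle which way such partners take in an experiment.

What are the two partners? On the left stands a nitrile sulfide, a chain of C5, N4 and S6. C5 is triply bonded to N4, N4 carries a formal positive charge, and the terminal S6 carries a formal negative one. The other partner is cyclobutanone, a four-membered carbon ring whose ring atom C7 is double-bonded to O3.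

What sits at the reacting atoms? C5 bears a trifluoromethyl group, and C7 bears the two methylene groups of its ring. S6 and O3 are terminal atoms, each bonded to one neighbour.

What stands on the right? The product has a new five-membered ring, running from C5 through N4, S6, O3 and C7 and back to C5. C7 belongs to this ring and to the four-membered ring at once.

Which bonds change without being new? The triple bond C5-N4 becomes a double bond, and the double bond C7-O3 drops to a single bond. The formal charges on N4 and S6 are gone.

Only the level of the energy changes: the geometries are those of B3LYP-D3(BJ)/def2-SVP; electronic energies in the gas phase are used throughout; a reaction energy is the difference between the separate, relaxed molecules of the two sides. This step's reaction energy is -22.5 kcal/mol at B3LYP-D3(BJ)/def2-SVP and -21.9 kcal/mol at B3LYP-D3(BJ)/def2-TZVP; the shift is +0.6 kcal/mol. For this class (63 counted steps), the median shift is +2.9 kcal/mol, with eight of ten between +2.2 kcal/mol and +3.5 kcal/mol; this step, not one of those counted, lies under that span. As to a further step of the class, the class's rule gives its reaction energy at B3LYP-D3(BJ)/def2-TZVP as the one at B3LYP-D3(BJ)/def2-SVP plus 2.9 kcal/mol, allowing 0.7 kcal/mol, that span's farthest reach from its median; the margin is on the shift between the two levels alone, not on how accurate either level is. This step by the rule: -22.5 kcal/mol plus 2.9 kcal/mol comes to -19.6 kcal/mol; at B3LYP-D3(BJ)/def2-TZVP the calculation gives -21.9 kcal/mol, 2.3 kcal/mol away, outside the margin. On the same geometries the more reliable ωB97M-V/def2-TZVP gives this step a reaction energy of -33.7 kcal/mol.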